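In the diene `C1CC1[C:4]([CH:2]=[CH2:1])=[CH2:7]`, C4 carries the cyclopropyl group and is bonded to the methylene end C7 and to C2, a carbon with one hydrogen; C2 in turn is bonded to the other methylene end, C1. The two diene ends differ in their distance from the ring substituent: C7 stands one bond from C4, and C1 stands two bonds from it. In the alkene `N#C[C:5](C#N)=[CH2:9]`, C5 carries both cyano groups, and C9 is a methylene end with no substituent. This molecule, too, has two unlike ends. Each end of the diene has to bond to one end of the alkene, and two pairings exist.

The meta path is drawn as `C1CC1[C:4]([CH:2]=[CH2:1])=[CH2:7].N#C[C:5](C#N)=[CH2:9]>>N#C[C:5]1(C#N)[CH2:7][C:4](C2CC2)=[CH:2][CH2:1][CH2:9]1`. Here C1-C9 forms and joins two methylene ends, and C7-C5 forms and joins a methylene end to the carbon with the cyano groups. In the product `N#C[C:5]1(C#N)[CH2:9][CH2:1][CH:2]=[C:4](C2CC2)[CH2:7]1`, a single ring atom, C7, stands between C4 and C5 on the short way round the ring. The para path is drawn as `C1CC1[C:4]([CH:2]=[CH2:1])=[CH2:7].N#C[C:5](C#N)=[CH2:9]>>N#C[C:5]1(C#N)[CH2:1][CH:2]=[C:4](C2CC2)[CH2:7][CH2:9]1`. Here C7-C9 forms and joins two methylene ends, and C1-C5 forms and joins a methylene end to the carbon with the cyano groups. In the product `N#C[C:5]1(C#N)[CH2:1][CH:2]=[C:4](C2CC2)[CH2:7][CH2:9]1`, two ring atoms stand between C4 and C5 on either way round. Both products hold a six-membered ring, and the cyclopropyl ring and both cyano groups stay intact in each drawing. On both paths C2-C4 rises to a double bond, while C1-C2, C4-C7 and C5-C9 each drop to a single bond.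

The fork leaves several questions open. How far has each new bond come at each transition state? How high is each barrier, and what separates the two? Which of the two new bonds has come further on each path? At both transition states the reacting atoms form a ring of six atoms.

For the progress of each bond, the bond orders are of Wiberg's kind, in the IAO basis, at B3LYP-D3(BJ)/def2-SVP. Take the meta path. The optimised saddle point shows C1-C9 at 2.03 Å and C7-C5 at 2.62 Å at the meta transition state. In the calculation, C1-C9 stands at 48% of its change in bond order, while C7-C5 stands at 20% of its change in bond order. Now the para path. Its saddle point shows C1-C5 at 2.83 Å and C7-C9 at 1.99 Å at the para transition state. On this path, C7-C9 stands at 48% of its change in bond order, while C1-C5 stands at 12% of its change in bond order.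

Next come the barriers. What follows is electronic energy at ωB97M-V/def2-TZVP on geometries from B3LYP-D3(BJ)/def2-SVP in the gas phase, with each barrier counted from the separated molecules, wherever nothing else is named. Set side by side, from the para path to the meta path the barrier in electronic energy above the separated molecules at ωB97M-V/def2-TZVP//B3LYP-D3(BJ)/def2-SVP in the gas phase goes up by 3.3 kcal/mol, from 9.6 kcal/mol to 12.9 kcal/mol. For the verdict on these two barriers, the para path is favoured over the meta path, of the paths computed.

Where do the two transition states differ in their new bonds? Consider the para path. C7-C9 is further along than C1-C5 at the para transition state, and in distance, C7-C9 at the para transition state, 1.99 Å, is shorter than C1-C5, 2.83 Å. Consider the meta path. At the meta transition state, C7-C5 is less advanced than C1-C9, and in distance, C7-C5 at the meta transition state, 2.62 Å, is longer than C1-C9, 2.03 Å. The bonds C7-C9 and C1-C9 share the atom C9, and each joins two methylene ends. The bonds C1-C5 and C7-C5 share the atom C5, the carbon with the cyano groups.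

Where do the two saddle points stand between the starting molecules and the products? The transition state is early in both paths. And the two products? Set against each other, the reaction energy in electronic energy between the separate, relaxed molecules of the two sides at ωB97M-V/def2-TZVP//B3LYP-D3(BJ)/def2-SVP in the gas phase on the para path, -49.4 kcal/mol, and that on the meta path, -49.2 kcal/mol, are about the same. What do the energies of the geometry optimisation itself give for the two barriers? There, the barrier in electronic energy above the separated molecules at B3LYP-D3(BJ)/def2-SVP in the gas phase on the para path, 1.9 kcal/mol, is lower than that on the meta path, 5.6 kcal/mol.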